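`C[C:3](C)=[N+:4]=[N-:5].COC(OC)[C:2]#[C:8]C`

Which bonds have to be made and which broken between C3, C8, C2 and N5 in `C[C:3](C)=[N+:4]=[N-:5].COC(OC)[C:2]#[C:8]C>>COC(OC)[C:2]1=[C:8](C)[C:3](C)(C)[N:4]=[N:5]1`?

The step drawn here, read from left to right, is a 1,3-dipolar cycloaddition of a diazo compound to an alkyne.

What does each molecule bring? In the diazo compound, C3 carries two methyl groups and stands doubly bonded to N4. N4 bears the formal positive charge and is doubly bonded to N5, which bears the formal negative charge. In the alkyne, the triple bond joins C2 and C8. C8 carries a methyl group, and C2 carries a carbon with one hydrogen and two methoxy groups.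

Which bonds change? Two bonds form: C3-C8 links the diazo carbon to the alkyne carbon with the methyl group, and N5-C2 links the end nitrogen to the alkyne carbon with the methoxy-bearing substituent. No atom leaves its partner. C8-C2 drops to a double bond, and C3-N4 drops to a single bond.

What is the product? It is `COC(OC)[C:2]1=[C:8](C)[C:3](C)(C)[N:4]=[N:5]1`, a five-membered ring of C2, C8, C3, N4 and N5 with no formal charge on either nitrogen.

Each barrier stands above the separated molecules; a solvent model enters by single points alone, on the geometries optimised in the gas phase; every barrier here is an electronic energy at B3LYP-D3(BJ)/def2-SVP.

This step's barrier is 8.9 kcal/mol in the gas phase and 9.3 kcal/mol in a conductor-like polarizable continuum model of toluene: the change of medium shifts the barrier by +0.4 kcal/mol.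

Looking at all 739 counted steps of this class, a median shift of +1.0 kcal/mol is found, and a span of +0.1 kcal/mol to +1.7 kcal/mol for eight of ten; this step belongs to those counted and lies within that span.

Turning to a further step of this class, the barrier in the conductor-like model of toluene is estimated as the one in the gas phase plus 1.0 kcal/mol, plus or minus 0.9 kcal/mol (so far does the span reach from its median); no error of a continuum model is in that margin, only the spread of the shift; with 0.9 kcal/mol of margin on 1.0 kcal/mol, eight cases of ten share the sign of the shift, while its size runs from +0.1 kcal/mol to +1.7 kcal/mol: which way is settled, how far is not.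

On the present step 8.9 kcal/mol plus 1.0 kcal/mol comes out at 9.9 kcal/mol; in the conductor-like model of toluene the calculation finds 9.3 kcal/mol; the gap, 0.6 kcal/mol, lies inside the margin; without the 1.0 kcal/mol of the rule the gap is 0.4 kcal/mol, the smaller of the two: here the 1.0 kcal/mol takes the estimate further off.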